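This discussion concerns one step, `c1c(cc2c(c1)N(C)C(/C2=N\NC(NC[CH:5]=[CH2:4])=S)=O)C.C1CCCCC1[C:3]#[N+:1][O-:9]>>C1C(CCCC1)[C:3]1=[N:1][O:9][C@H:5]([CH2:4]1)CNC(=S)N/N=C1/c2c(ccc(c2)C)N(C)C1=O`. The forecaster thought the thiosemicarbazone and the oxindole core too remote to affect C4 and C5 much. The forecaster had the structures, the changing bonds, the method and what was asked, but no number. It reasoned that the methylene group would insulate the alkene from those two units. The forecaster expected their main role to lie in binding the partners before reaction. The oxygen of the nitrile oxide should accept a contact from a nitrogen-hydrogen group of the thioamide, and the nitrile oxide might also lie against the conjugated system. It reasoned that part of that binding must be given up at the saddle point, and that this loss would add to the barrier. The forecaster judged nitrile oxides to be reactive partners for a plain alkene, and it thought the cyclohexyl group would have no great electronic effect.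

For the lengths, the forecaster reasoned that C4 should meet C3 with strong overlap, since the carbon end of the nitrile oxide should have the large coefficient in its frontier orbital. It expected C4-C3 to be the shorter bond at the transition state, and it expected C5-O9 to be the longer, since the substituent on C5 should slow closure of that bond. The forecaster pictured an early saddle point for an exothermic ring formation.

In kind, the step is a cycloaddition of a nitrile oxide to a terminal alkene. The origin of both energies and geometries is OrbMol v2, which is a neural network potential. The potential approximates ωB97M-V/def2-TZVPD. A small network taught on similar steps at the potential's target DFT level corrected both geometries and energies. For what follows, the scale is gas-phase electronic energy, from the two partners' complex.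

The substrate carries its terminal alkene, C4-C5, at the end of an allyl arm on a thioamide nitrogen. The cyclohexyl nitrile oxide brings C3, N1 and O9, with the cyclohexyl group on C3. Two bonds form between the partners, C4-C3 and C5-O9. In the drawn product C3, N1, O9, C5 and C4 make up one ring.

The calculation arrives at an 18.4 kcal/mol barrier. The blind forecast of 16.0 kcal/mol for the barrier ended up 2.4 kcal/mol too low. The step as a whole comes with a reaction energy of -42.8 kcal/mol from one end of the path to the other. The barrier starts from a single arrangement and conformer of the partners, and a lower one may exist.

Now the bonds themselves. For this description, GFN2-xTB supplied both the charges and the Wiberg bond orders. In the alkene part the saddle point shows a C4-C5 bond order of 1.67 at the saddle point. The nitrile oxide part has a C3-N1 bond order of 2.10 and an N1-O9 bond order of 1.37. Between the partners the computed structure shows a C4-C3 bond order of 0.28 and a C5-O9 bond order of 0.22.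

Distances complete the description of these two contacts. The product shows C4-C3 of length 1.51 Å at the product end and C5-O9 at 1.44 Å at the product end. The saddle point has C4-C3 measuring 2.18 Å. The guess of 2.22 Å for C4-C3 proved 0.04 Å too long. On the carbon-oxygen side, the same structure has C5-O9 of length 2.21 Å at the transition state. The forecast of 2.42 Å for C5-O9 came out 0.21 Å too long.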